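A: The forecaster could see the structures, the list of bonds that change, the level and the medium. It saw no energy, no length and no bond order from the calculation.

B: Then begin with the drawing.

A: The reactant is `C#[C:8][CH2:9][NH:7]/[C:3](C)=N\C`. N7 is bonded to C3 and to the methylene carbon C9, and C9 is bonded to the alkyne carbon C8. C3 also bears a methyl group and the methylimino group. The products are `[NH:7]=[CH2:9]` and `C#[C:8]/[C:3](C)=N\C`.

B: Which bonds must change between those drawings?

A: C3-C8 forms. C9-C8 breaks, N7-C3 breaks, and C9-N7 rises to a double bond. The reacting atoms N7, C9, C8 and C3 form a ring of four atoms at the saddle point.

B: What did the forecaster make of that ring?

A: The forecaster reasoned that a four-membered cyclic arrangement with four electrons reorganising is thermally unfavourable, so it expected a very high barrier. The forecaster thought the groups would help only modestly. It reasoned that the imine nitrogen on C3 could stabilise positive character there as N7 departs. The forecaster judged the alkynyl carbon a poor migrating group.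

B: And the geometry?

A: The forecaster argued that orbital overlap in the ring would be weak. It expected C3-C8 and N7-C3 both to be well stretched and of comparable progress. The transition state should then be central, in the forecaster's view.

B: Now the saddle point itself. How long are the three bonds?

A: The calculation gives 2.30 Å for C3-C8 and 2.25 Å for C9-C8 and 2.07 Å for N7-C3 at the transition state.

B: Before bond orders, say what the term means.

A: For what comes next, by bond order is meant the Wiberg bond order in the IAO basis, by charge the IAO charge, at B3LYP-D3(BJ)/def2-SVP on the data set's geometries. The calculation then gives C3-C8 with a bond order of 0.23 at the transition state, C9-C8 with a bond order of 0.28 and N7-C3 with a bond order of 0.31. The bond of the departing imine appears as C9-N7 with a bond order of 1.61.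

B: How far has each bond changed?

A: On the forming bond: C3-C8 stands at 21% of its change in bond order. On the two breaking bonds: C9-C8 stands at 73% of its change in bond order, and N7-C3 stands at 72% of its change in bond order. So the breaking of N7-C3 is further along than the forming of C3-C8, whereas the forecaster had expected comparable progress. As an average, the three forming and breaking bonds have made 55% of their change in bond order on average.

B: Where does the charge sit in the ring?

A: The calculation puts 0.35 e on C3 and -0.37 e on C8.

B: Now the energies. What is the convention?

A: Here energies are given in electronic energy at B3LYP-D3/TZVP in the gas phase, unless something else is named, and a barrier is counted from the reactant as the data set optimised it on its own. The RGD1 data set reports no path followed from this saddle point at a DFT level; it assigned the saddle point to this reaction with a trained classifier; the energies, at B3LYP-D3/TZVP, are the set's own, and the bond orders and charges are ours, at B3LYP-D3(BJ)/def2-SVP on the set's geometries.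

B: How high is the saddle point?

A: The calculation gives a barrier in electronic energy at B3LYP-D3/TZVP in the gas phase (above the reactant as the data set optimised it on its own) that comes to 93.4 kcal/mol.

B: And the two sides against each other?

A: The calculation gives a 22.6 kcal/mol reaction energy in electronic energy at B3LYP-D3/TZVP in the gas phase (between the molecules of the two sides, each as the data set optimised it on its own).

B: The way back?

A: That direction has a 70.8 kcal/mol reverse barrier in electronic energy at B3LYP-D3/TZVP in the gas phase (above the separate products, each as the data set optimised it on its own).

B: Then the verdicts, item by item. The barrier?

A: On the barrier: the blind forecast of 60.0 kcal/mol for the barrier in electronic energy at B3LYP-D3/TZVP in the gas phase (above the reactant as the data set optimised it on its own) came out 33.4 kcal/mol too low.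

B: The forming bond?

A: On its length: the blind forecast of 2.05 Å for C3-C8 at the transition state came out 0.25 Å too short.

B: The bond from N7 to C3?

A: On its length: the forecast of 1.90 Å for N7-C3 came out 0.17 Å too short.

B: And the position of the saddle point?

A: On that: the blind forecast that the transition state would be central holds: the saddle point is central.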